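Which groups sit on the atoms that react? The step as drawn is `[CH:8]#[N+:6][CH2-:9].COc1ccccc1[C:4]#[C:3]C>>COc1ccccc1[C:4]1=[C:3](C)[CH2:9][N:6]=[CH:8]1`.

The step drawn here, read from left to right, is a 1,3-dipolar cycloaddition of a nitrile ylide to an alkyne.

What does the ylide bring? It is a chain of three heavy atoms: C8, N6 and C9. C8 carries one hydrogen and is joined to N6 by a triple bond. N6 bears a formal positive charge. C9 is a methylene end with a formal negative charge.

What does the alkyne bring? Its triple bond lies between C4 and C3, and neither carbon carries a hydrogen. C4 bears a phenyl ring with a methoxy group ortho to C4, and C3 bears a methyl group.

What stands on the product side? One neutral molecule with a five-membered ring of four carbons and one nitrogen.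

Which bonds are new? There are two. C8-C4 forms between the hydrogen-bearing carbon of the ylide and the aryl-bearing carbon of the alkyne. C9-C3 forms between the methylene end and the methyl-bearing carbon.

Which bonds are gone? No link between two atoms is lost. The C4-C3 triple bond of the alkyne stands as a double bond in the product, and the carbon-nitrogen triple bond of the ylide also stands as a double bond. N6 and C9 carry no formal charge in the product.

Geometries, harmonic frequencies and energies are all computed at B3LYP-D3(BJ)/def2-SVP in the gas phase; both reaction energies are differences between the separate, relaxed molecules of the two sides, product side less reactant side; in this class two molecules become one. This step has an electronic reaction energy of -89.9 kcal/mol; with zero-point energy it stands at -83.8 kcal/mol: a correction of +6.1 kcal/mol. Zero-point energy is what vibrations hold even at absolute zero; one molecule made from two has more vibrations than the two had together. For the 22,029 computed steps of whatever class in which two molecules become one, the largest with 28 non-hydrogen atoms, around a median of +4.5 kcal/mol, four in five of the corrections lie from +3.4 kcal/mol to +5.6 kcal/mol; without a class to go by, the estimate is the electronic reaction energy plus 4.5 kcal/mol, give or take 1.1 kcal/mol. That count is mostly of cycloadditions, though, and a whole class of any kind can lie outside its margin. Within the class, over 296 counted steps, the correction has its median at +5.7 kcal/mol; +5.4 kcal/mol to +6.4 kcal/mol holds four of five; the step told here stands inside that range. To estimate the reaction energy with zero-point energy of a further step of this class, add 5.7 kcal/mol to its electronic reaction energy and allow 0.7 kcal/mol, as far as that range reaches from the median; what the margin covers is the correction's spread, not the error of a reaction energy. For this step the count of molecules alone leads to -85.4 kcal/mol, the calculation to -83.8 kcal/mol: a gap of 1.6 kcal/mol, outside the count's margin of 1.1 kcal/mol. By the class's rule the estimate is -89.9 kcal/mol plus 5.7 kcal/mol, or -84.2 kcal/mol: a gap of 0.4 kcal/mol to the computed -83.8 kcal/mol, inside that rule's margin of 0.7 kcal/mol; of the two the class's rule lands nearer.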